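The question is how high the barrier is for the fragmentation of the lactone `CC(C)(C)[C@@H:5]1[CH2:4][O:9][C:3]1=O` into `CC(C)(C)C=C=O` and `C=O`, and how that number depends on the way it is quoted.

The reactant is drawn with a ring of four atoms. C3 is the carbonyl carbon of the ester group and is bonded to the ring oxygen O9 and to C5. C4 is a methylene group between O9 and C5. C5 bears one hydrogen and the tert-butyl group. Two ring bonds must break, C5-C4 and O9-C3. Of the other two ring bonds, C5-C3 rises to a double bond in the ketene and C4-O9 rises to a double bond in formaldehyde.

The forecaster judged the energy of this change as a trade of two sigma bonds for two pi bonds. Opening the ring and gaining the strong carbonyl of formaldehyde should help, while the ketene and the lost ester conjugation should cost something. On balance the fragmentation should be clearly uphill. The forecaster reasoned that the barrier should be the reverse cycloaddition barrier added on top of that reaction energy. It pictured a highly asynchronous transition state that would demand geometric distortion. The forecaster argued that the tert-butyl group should slightly stabilize partial positive character on C5.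

For the figures that come next, barriers are counted from the reactant at its lowest located minimum; unless something else is named they are given in electronic energy, in the gas phase, at ωB97M-V/def2-TZVP//B3LYP-D3(BJ)/def2-SVP.

Comparing the two sides of the reaction, the calculation finds a reaction energy of 39.0 kcal/mol in electronic energy between the separate, relaxed molecules of the two sides at ωB97M-V/def2-TZVP//B3LYP-D3(BJ)/def2-SVP in the gas phase. On the energy of the two sides, the blind forecast of 26.0 kcal/mol for the reaction energy in electronic energy between the separate, relaxed molecules of the two sides at ωB97M-V/def2-TZVP//B3LYP-D3(BJ)/def2-SVP in the gas phase was 13.0 kcal/mol too low.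

The saddle point on the way to the two fragments stands at a barrier in electronic energy above the reactant at its lowest located minimum at ωB97M-V/def2-TZVP//B3LYP-D3(BJ)/def2-SVP in the gas phase that comes to 61.2 kcal/mol. The blind forecast of 55.0 kcal/mol for the barrier in electronic energy above the reactant at its lowest located minimum at ωB97M-V/def2-TZVP//B3LYP-D3(BJ)/def2-SVP in the gas phase was 6.2 kcal/mol too low.

How much of that figure belongs to the level of theory? With the saddle point and the minima on both sides kept as optimised at B3LYP-D3(BJ)/def2-SVP, the barrier in electronic energy above the reactant at its lowest located minimum in the gas phase comes to 57.4 kcal/mol at B3LYP-D3(BJ)/def2-SVP, 53.5 kcal/mol at B3LYP-D3(BJ)/def2-TZVP, 61.2 kcal/mol at M06-2X/def2-TZVP, 64.0 kcal/mol at PBE0-D3(BJ)/def2-SVP and 61.2 kcal/mol at ωB97M-V/def2-TZVP.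

Each of these can also be set against the level on which the geometries were optimised. Going from B3LYP-D3(BJ)/def2-SVP to B3LYP-D3(BJ)/def2-TZVP//B3LYP-D3(BJ)/def2-SVP, in electronic energy in the gas phase, lowers the barrier, counted from the reactant at its lowest located minimum, by 3.9 kcal/mol. Likewise, going from B3LYP-D3(BJ)/def2-SVP to M06-2X/def2-TZVP//B3LYP-D3(BJ)/def2-SVP, in electronic energy in the gas phase, raises the barrier, counted from the reactant at its lowest located minimum, by 3.7 kcal/mol. In the same comparison, going from B3LYP-D3(BJ)/def2-SVP to PBE0-D3(BJ)/def2-SVP//B3LYP-D3(BJ)/def2-SVP, in electronic energy in the gas phase, raises the barrier, counted from the reactant at its lowest located minimum, by 6.5 kcal/mol.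

The medium comes last. Going from the gas phase to a conductor-like polarizable continuum model of acetonitrile at B3LYP-D3(BJ)/def2-SVP, in electronic energy, raises the barrier, counted from the reactant at its lowest located minimum, by 1.4 kcal/mol, and going from the gas phase to the SMD (solvation model based on density) continuum model of acetonitrile at B3LYP-D3(BJ)/def2-SVP, in electronic energy, raises the barrier, counted from the reactant at its lowest located minimum, by 1.9 kcal/mol. The second solvent is treated the same way. Going from the gas phase to a conductor-like polarizable continuum model of toluene at B3LYP-D3(BJ)/def2-SVP, in electronic energy, moves the barrier, counted from the reactant at its lowest located minimum, by 0.8 kcal/mol, which counts as about the same, and going from the gas phase to the SMD (solvation model based on density) continuum model of toluene at B3LYP-D3(BJ)/def2-SVP, in electronic energy, raises the barrier, counted from the reactant at its lowest located minimum, by 1.1 kcal/mol.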